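Let us put the step on the board and read it slowly: `C=C[C:5]#[N+:4][O-:3].C1CC1[C:9]#[CH:8]>>C=C[c:5]1[n:4][o:3][c:9](C2CC2)[cH:8]1`.

On the left, a vinyl group sits on C5, and C5 is joined to N4. N4 bears the positive formal charge and O3, at the far end of that chain, bears the negative one. In the partner, a cyclopropyl ring sits on C9, the inner carbon of the triple bond, while C8 at the terminus carries a hydrogen. Two new bonds have to appear: C5-C8 forms and O3-C9 forms. In the product drawn on the right, C5, N4, O3, C9 and C8 make up a five-membered ring, with the vinyl group on the carbon bonded to nitrogen and the cyclopropyl ring on the carbon bonded to oxygen.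

As drawn, from left to right, this step is a 1,3-dipolar cycloaddition of a nitrile oxide to an alkyne.

We optimise the saddle point and the minima on both sides at B3LYP-D3(BJ)/def2-SVP, and at the saddle point the reacting atoms form a ring of five atoms. Every other level is a single point on those structures. So what do we want to ask of them? How high is the barrier at each level? What is the reaction energy at each? And how far does each barrier stand from the one at the level of the geometry?

Here the level is B3LYP-D3(BJ)/def2-SVP in the gas phase, energies are told in electronic energy and a barrier is measured from the separated molecules, save where something else is named.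

Now the barriers, level by level.

With the saddle point and the minima on both sides kept as optimised at B3LYP-D3(BJ)/def2-SVP, the barrier in electronic energy above the separated molecules in the gas phase comes to 10.2 kcal/mol at B3LYP-D3(BJ)/def2-SVP, 15.4 kcal/mol at B3LYP/def2-SVP, 12.3 kcal/mol at B3LYP-D3(BJ)/def2-TZVP, 16.0 kcal/mol at M06-2X/6-311+G(d,p), 15.5 kcal/mol at ωB97X-D/6-311+G(d,p) and 16.4 kcal/mol at ωB97X-D/def2-TZVP.

Next we turn to the reaction energies. We begin the column with a reaction energy that comes to -81.7 kcal/mol in electronic energy between the separate, relaxed molecules of the two sides at B3LYP-D3(BJ)/def2-SVP in the gas phase, and beside it we write a reaction energy that comes to -76.5 kcal/mol in electronic energy between the separate, relaxed molecules of the two sides at B3LYP/def2-SVP//B3LYP-D3(BJ)/def2-SVP in the gas phase. Under these go a reaction energy that comes to -75.3 kcal/mol in electronic energy between the separate, relaxed molecules of the two sides at B3LYP-D3(BJ)/def2-TZVP//B3LYP-D3(BJ)/def2-SVP in the gas phase and a reaction energy that comes to -81.7 kcal/mol in electronic energy between the separate, relaxed molecules of the two sides at M06-2X/6-311+G(d,p)//B3LYP-D3(BJ)/def2-SVP in the gas phase. The column closes with a reaction energy that comes to -82.2 kcal/mol in electronic energy between the separate, relaxed molecules of the two sides at ωB97X-D/6-311+G(d,p)//B3LYP-D3(BJ)/def2-SVP in the gas phase and a reaction energy that comes to -81.9 kcal/mol in electronic energy between the separate, relaxed molecules of the two sides at ωB97X-D/def2-TZVP//B3LYP-D3(BJ)/def2-SVP in the gas phase.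

Back to the barriers, and we take the shifts one at a time, in the same order as before.

At B3LYP-D3(BJ)/def2-SVP, in electronic energy, the D3(BJ) dispersion term lowers the barrier, counted from the separated molecules, by 5.2 kcal/mol.

Moving along the board, from B3LYP-D3(BJ)/def2-SVP to B3LYP-D3(BJ)/def2-TZVP//B3LYP-D3(BJ)/def2-SVP the barrier, counted from the separated molecules, rises by 2.1 kcal/mol; both barriers are in electronic energy in the gas phase.

The next entry reads like this: from B3LYP-D3(BJ)/def2-SVP to M06-2X/6-311+G(d,p)//B3LYP-D3(BJ)/def2-SVP the barrier, counted from the separated molecules, rises by 5.8 kcal/mol; both barriers are in electronic energy in the gas phase.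

Then we come to the pair at the end of the row.

For the one, from B3LYP-D3(BJ)/def2-SVP to ωB97X-D/6-311+G(d,p)//B3LYP-D3(BJ)/def2-SVP the barrier, counted from the separated molecules, rises by 5.3 kcal/mol; both barriers are in electronic energy in the gas phase.

For the other, from B3LYP-D3(BJ)/def2-SVP to ωB97X-D/def2-TZVP//B3LYP-D3(BJ)/def2-SVP the barrier, counted from the separated molecules, rises by 6.2 kcal/mol; both barriers are in electronic energy in the gas phase.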